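Look at the two reactants before anything else. One is the imine `C=NC`: a methylene carbon doubly bonded to nitrogen, and a methyl group on that nitrogen. The other is propene, `C=CC`: a terminal methylene, an internal alkene carbon with one hydrogen, and a methyl group next to it. Both molecules have a double bond and a methyl group beside it, so you can draw a ring of six reacting atoms in two ways.

What does channel 2 do? Here it is with labels: `C[CH:10]=[CH2:7].[CH3:4][N:6]=[CH2:3]>>C[CH:10]([CH2:3][N:6]=[CH2:4])[CH3:7]`. The new bond C10-C3 forms between the imine carbon and the internal alkene carbon. C4-H4 in the methyl group on nitrogen breaks, and C7-H4 forms at the terminal carbon of propene. In the product the double bond to nitrogen stands at C4, C3-N6 and C7-C10 have dropped to single bonds, and there is one molecule.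

What does channel 1 do? Its labelled form is `C[N:6]=[CH2:3].C=[CH:10][CH3:2]>>C[NH:6][CH3:3].C=[C:10]=[CH2:2]`. Propene gives up two hydrogens: C10-H10 breaks and C2-H2 breaks. The imine takes both: C3-H10 forms and N6-H2 forms. The products are `CNC` and `C=C=C`.

A forecaster who saw only these structures reasoned that propene should be a poor source of two hydrogens. It reasoned that the vinylic bond to hydrogen would be costly to break, and that a cumulated product with an sp carbon should put the product side well above the reactants. For channel 2 the forecaster argued that the bond to hydrogen next to nitrogen should break readily, helped by the lone pair. It expected that an ordinary new carbon-carbon bond and an intact imine would leave the reaction near thermoneutral. The forecaster expected that channel 2 would have the lower barrier, by a clear gap.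

Now the saddle points. A word on the measure: bond orders are Wiberg bond orders in the IAO basis, at B3LYP-D3(BJ)/def2-SVP on the data set's geometries. For channel 2 the calculation gives C7-H4 at 1.43 Å and C10-C3 at 2.13 Å and C4-H4 at 1.33 Å at the transition state of channel 2. How far has each bond come? C7-H4, C10-C3 and C4-H4 are about equally far along at the transition state of channel 2. For channel 1 the calculation gives C3-H10 at 1.43 Å and N6-H2 at 1.16 Å and C10-H10 at 1.30 Å and C2-H2 at 1.57 Å at the transition state of channel 1. On the two bonds that break: C10-H10 at the transition state of channel 1, 1.30 Å, is shorter than C2-H2, 1.57 Å. On the two bonds to H10: at the transition state of channel 1, C10-H10 and C3-H10 are about equally far along. On the two bonds that form: at the transition state of channel 1, N6-H2 is further along than C3-H10. On the shares at H2, N6-H2 has made 67% of its change in bond order at the transition state of channel 1, and C2-H2 has made 69% of its change in bond order. And the position of each saddle point? The transition state is central in both channels.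

You now need energies, and with them a convention: the level is B3LYP-D3/TZVP in the gas phase and the energies are given in electronic energy, unless something else is named; a barrier is counted from the separate reactants, each as the data set optimised it on its own. The energies are the RGD1 data set's own, at B3LYP-D3/TZVP; the set assigned each saddle point to its reaction with a trained classifier and reports no path followed from any of them at a DFT level; bond orders and charges are ours, at B3LYP-D3(BJ)/def2-SVP on the data set's geometries. On which barrier stands where: the blind forecast that channel 2 would have the lower barrier holds: the barrier in electronic energy at B3LYP-D3/TZVP in the gas phase (above the separate reactants, each as the data set optimised it on its own) on channel 1, 54.5 kcal/mol, is higher than that on channel 2, 30.5 kcal/mol. According to the calculation, the barrier in electronic energy at B3LYP-D3/TZVP in the gas phase (above the separate reactants, each as the data set optimised it on its own) of channel 2 lies 24.0 kcal/mol below that of channel 1. No winner is named among these channels: the data set holds further channels from this reactant that are not told here. On the two product sides, the reaction energy in electronic energy at B3LYP-D3/TZVP in the gas phase (between the molecules of the two sides, each as the data set optimised it on its own) on channel 2, -23.2 kcal/mol, is lower than that on channel 1, 15.8 kcal/mol. At this level, channel 2 comes out further downhill than the near thermoneutral reaction that the forecaster expected. On the size of the gap: the blind forecast of 15.0 kcal/mol for the gap by which channel 2 would lie below the other, both barriers taken in electronic energy at B3LYP-D3/TZVP in the gas phase (above the separate reactants, each as the data set optimised it on its own), came out 9.0 kcal/mol too small.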